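Notes to self on a blind forecast and the numbers that came afterwards. What the forecaster could see: the two structures, reactant `O=[N+]([O-])/[CH:1]=[CH:3]\[CH2:9][O:8][CH:5]=[CH2:4]` and product `O=[N+]([O-])[C@H:1]([CH2:4][CH:5]=[O:8])[CH:3]=[CH2:9]`, the bonds that change, and the shape asked for, a ring of six reacting atoms in a boat. What it could not see: any length, any bond order, any energy.

Reading the drawing myself. The chain runs C4, C5, O8, C9, C3, C1, and the nitro group stands on C1. C4-C1 forms. O8-C9 breaks. C5-O8 rises to a double bond, which leaves an aldehyde at C5. C9-C3 rises to a double bond. C4-C5 drops to a single bond and C3-C1 drops to a single bond. C1 ends up with four different neighbours and still carries the nitro group.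

Now the forecaster's line of thought, compressed. The forecaster reasoned that the boat shape would cost extra energy against a chair. It mistakenly thought that the nitro group on C1 would draw C4 toward C1, much as in a conjugate addition, which in fact takes place at the far carbon of a nitroalkene, here C3. On that mistaken premise, the forming carbon-carbon distance should be pulled in, and the transition state was expected to be compact. The forecaster assumed that the oxygen would still keep a fair grip on C9 at that point. On the other side, the forecaster argued that the nitro group would give up its conjugation with the alkene as C1 becomes tetrahedral, so the pull toward product was expected to be weakened. The new aldehyde should supply the driving force all the same. Weighing these, the forecaster concluded that the saddle point would lie about midway between the two ends, and it guessed a barrier and two distances on these grounds.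

On to the calculation, geometry first. The new carbon-carbon contact in the optimised saddle point has C4-C1 measuring 2.39 Å at the transition state, and the finished bond has C4-C1 measuring 1.52 Å at the product end of the path. The blind forecast of 2.10 Å for C4-C1 at the transition state is 0.29 Å shorter than the calculated value. The ether bond starts with O8-C9 measuring 1.41 Å at the reactant end of the path, and the saddle point shows O8-C9 measuring 1.95 Å at the transition state. For this distance, the forecast of 1.98 Å for O8-C9 is 0.03 Å longer than the calculated value and counts as a hit.

Next question: how far along are the two bonds? A convention for my later self: charges are IAO charges and bond orders are Wiberg bond orders in the IAO basis, at B3LYP-D3(BJ)/def2-SVP. The saddle point carries a C4-C1 bond order of 0.29 at the transition state and an O8-C9 bond order of 0.40. In terms of progress, C4-C1 has covered 29% of the way to its product bond order, and O8-C9 has covered 58% of the way to its product bond order. The four bonds of the ring that only shift their order sit between single and double: I find a C5-O8 bond order of 1.44, a C9-C3 bond order of 1.39 and a C4-C5 bond order of 1.48, and then a C3-C1 bond order of 1.48. As to sequence, along the path O8-C9 changes before C4-C1, and the path has a single stage. Averaging over the pair, the two forming and breaking bonds have made 44% of their change in bond order on average at the transition state. On where the saddle point sits along the path, the blind forecast that the transition state would be central holds: the transition state is central.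

Charges, each beside its reactant value. The attacking carbon is C4 with a charge of -0.40 e at the reactant end of the path and then C4 with a charge of -0.32 e at the transition state. The oxygen is O8 with a charge of -0.32 e at the reactant end of the path and then O8 with a charge of -0.38 e at the transition state.

Energies come at the end. The convention: energies are given in free energy (low modes after Grimme, 1 M) at PBE0-D3(BJ)/def2-TZVP//B3LYP-D3(BJ)/def2-SVP in the gas phase, unless something else is named, and a barrier is counted from the minimum at the reactant end of the path. From end to end the calculation gives a -15.9 kcal/mol reaction energy in free energy (low modes after Grimme, 1 M) between the minima at the two ends of the path at PBE0-D3(BJ)/def2-TZVP//B3LYP-D3(BJ)/def2-SVP in the gas phase. The climb through the boat comes out as a barrier of 36.7 kcal/mol in free energy (low modes after Grimme, 1 M) above the minimum at the reactant end of the path at PBE0-D3(BJ)/def2-TZVP//B3LYP-D3(BJ)/def2-SVP in the gas phase. The blind forecast of 29.5 kcal/mol for the barrier in free energy (low modes after Grimme, 1 M) above the minimum at the reactant end of the path at PBE0-D3(BJ)/def2-TZVP//B3LYP-D3(BJ)/def2-SVP in the gas phase lies 7.2 kcal/mol under the calculated value.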